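Student: How high is the barrier for this step, and what does its transition state look like: `CC(=O)[C@@H]1C[N:3]([Si:4](C)(C)C)[C:9]1=[O:5]>>CC(=O)[C@@H]1C[N:3]=[C:9]1[O:5][Si:4](C)(C)C`?

Tutor: A forecaster seeing only these structures would think first of a trimethylsilyl group moving from the ring nitrogen N3 to the carbonyl oxygen O5. The step drawn here, read from left to right, is a 1,3-shift of a silyl group from nitrogen to oxygen. Let us read the drawing slowly. On the left, Si4 sits on N3 and C9 carries the double bond to O5. The ring of the reactant has four atoms. An acetyl group stands on the ring carbon next to C9. Across the arrow, Si4-O5 forms and Si4-N3 breaks, N3-C9 rises to a double bond, and C9-O5 drops to a single bond.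

The forecaster reasoned that the new silicon-oxygen bond would normally pay for the loss of a weaker silicon-nitrogen bond. It thought that this gain would be partly cancelled here, because the product would force a double bond into the small ring and would give up the amide conjugation. The forecaster argued that the small ring and the poor angle of approach for O5 should add to the barrier. The acetyl group was thought to add a small amount more. Silicon should sit midway between N3 and O5 at the transition state, with both bonds stretched beyond their normal lengths. The forecaster reasoned that Si4-O5 would be the shorter of the two, because the oxygen bond would be the stronger one and the step would run uphill. The forecaster concluded that the transition state would be central.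

Now to the calculation. It locates a saddle point with a single imaginary frequency of 273i cm-1. Barriers are counted from the reactant at its lowest located minimum; unless something else is named they are given in enthalpy, in the gas phase, at ωB97M-V/def2-TZVP//B3LYP-D3(BJ)/def2-SVP. The step costs a barrier of 35.9 kcal/mol in enthalpy above the reactant at its lowest located minimum at ωB97M-V/def2-TZVP//B3LYP-D3(BJ)/def2-SVP in the gas phase. The blind forecast of 29.0 kcal/mol for the barrier in enthalpy above the reactant at its lowest located minimum at ωB97M-V/def2-TZVP//B3LYP-D3(BJ)/def2-SVP in the gas phase lies 6.9 kcal/mol under the calculated value. The step as a whole carries a reaction energy in enthalpy between the separate, relaxed molecules of the two sides at ωB97M-V/def2-TZVP//B3LYP-D3(BJ)/def2-SVP in the gas phase that comes to 9.8 kcal/mol.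

Next comes the geometry. On the nitrogen side, the path starts with Si4-N3 measuring 1.79 Å at the reactant end of the path and arrives at Si4-N3 measuring 2.16 Å at the transition state. The forecast of 2.12 Å for Si4-N3 is 0.04 Å shorter than the calculated value and counts as a hit. The oxygen side closes the path with Si4-O5 measuring 1.74 Å at the product end of the path, and the saddle point holds Si4-O5 measuring 2.10 Å at the transition state. The forecast of 2.02 Å for Si4-O5 is 0.08 Å shorter than the calculated value and counts as a hit.

To see how the electrons are shared out, we need bond orders and charges. The charges are IAO charges and the bond orders are of Wiberg's kind, in the IAO basis, at B3LYP-D3(BJ)/def2-SVP. The saddle point has Si4-O5 with a bond order of 0.35 at the transition state beside Si4-N3 with a bond order of 0.40. The two bonds to C9 appear as N3-C9 with a bond order of 1.52 and C9-O5 with a bond order of 1.37. For silicon, the path begins with Si4 with a charge of 1.20 e at the reactant end of the path, and the saddle point has Si4 with a charge of 1.20 e at the transition state. For the nitrogen, the path begins with N3 with a charge of -0.45 e at the reactant end of the path, and the saddle point has N3 with a charge of -0.41 e at the transition state. For the oxygen, the path begins with O5 with a charge of -0.46 e at the reactant end of the path, and the saddle point has O5 with a charge of -0.51 e at the transition state.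

How far has each bond come? Si4-O5 stands at 52% of its change in bond order, and Si4-N3 stands at 49% of its change in bond order. On average the two forming and breaking bonds stand at 50% of their change in bond order. The step shows a synchronicity of 0.97 at the transition state. Of the stretching of the two forming and breaking bonds in the imaginary mode, Si4-O5 makes up 63%. Along the path Si4-O5 and Si4-N3 change together, and along the path the bonds change in one stage. As for the look of the transition state, the blind forecast that the transition state would be central holds: the saddle point is central.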